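Start with what stays the same: every atom, every bond and every ring, on both sides of the step, with start and end sharing one drawing. `[F:1][c:12]1[c:8](-[n:7]2[c:2]([CH:10]3CCCCC3)n[c:3]([c:5]2-[c:11]2[cH:9]cc(F)c(c2)Cl)C(=O)O)[cH:6]ccc1Cl` Look at the centre first. You find an imidazole ring, with N7 and an unlabelled nitrogen as its ring nitrogens and C2, C3 and C5 as its ring carbons. C3 holds a carboxylic acid. C2 holds a cyclohexyl group through the carbon that carries H10. Two benzene rings complete the molecule, each with a chlorine and a fluorine: one is joined at C11, the other at C8. The step is the passage of two linked aromatic rings through one plane. Which bond turns? It is N7-C8, the link between the imidazole and the benzene ring that starts at C8. The neural network potential OrbMol v2 provided energies and coordinates. What sits beside that bond? Around N7-C8, C2 bears a branched alkyl carbon, C5 bears an aryl ring, C12 bears a fluorine and C6 bears a hydrogen. Those atoms frame the whole motion. The drawing leaves their paths open, along with the angles, the contacts and the cost, and you can now take these one at a time.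

Which atoms meet as the rings swing through? Going through the plane brings C2 past C6 and C5 past C12. How far do the rings travel? The twist of one ring against the other reads 7° at the transition state, against about 70° in the first minimum and about 80° in the second minimum. At the transition state the torsion angle C2-N7-C8-C12 comes to -176°. And the other benzene ring, the one on C5? C5-C11 turns as well on the way.

How tight do the passages get? Where C2 passes C6, the nearest approach is H10···H6 at 1.76 Å. Where C5 passes C12, C11···F1 closes to 2.47 Å at the saddle point. What does the turning bond itself do along the path? N7-C8 is 1.42 Å in the first minimum, 1.45 Å at the transition state and 1.42 Å in the second minimum. And the angle at C8, on the side of the fluorine? The angle N7-C8-C12 moves from 119° in the first minimum to 126° in the transition structure and to 118° in the second minimum. The potential imitates ωB97M-V/def2-TZVPD.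

Now, what does the climb cost you? Here is how to read the figures. The measure is gas-phase electronic energy, from the starting minimum. The path out of the first minimum carries a 27.1 kcal/mol barrier. The barrier belongs to one starting conformer. Set beside it 25.5 kcal/mol for the reverse step. How do the two ends compare? The second minimum sits 1.6 kcal/mol above the first. One last limit on this walk concerns the other way round the axis. Only this passage was computed, not the one that brings C2 past C12.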